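What can be claimed before any energy is on the table? Begin with the drawing alone: `c1coc(/[CH:5]=[CH:7]/[CH:2]=[CH2:1])c1.NC(=O)[CH:8]=[CH2:9]>>NC(=O)[C@H:8]1[C@H:5](c2ccco2)[CH:7]=[CH:2][CH2:1][CH2:9]1`. As drawn, from left to right, this step is a Diels-Alder reaction.

C5 carries a furan ring and stands at one end of the chain C5, C7, C2, C1. The other end of that chain, C1, is a methylene end with no group on it. In the partner, C8 bears the carbamoyl group and C9 is a methylene end. Two bonds form, C1-C9 and C5-C8, and they close a six-membered ring. In that ring the furan ring and the carbamoyl group stand on the neighbouring carbons C5 and C8. C2-C7 rises to a double bond, while C1-C2, C7-C5 and C9-C8 each drop to a single bond. The saddle point in question is the exo one, s-cis at the carbonyl group on C8.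

The drawing settles which atoms are joined, and a sceptic stops there and asks what it leaves open. How high is the barrier? Is that height a property of the saddle point alone, or of the method used to evaluate it? And where does the step end?

A barrier needs its terms stated: unless the sentence names something else, read every energy as electronic energy at ωB97M-V/def2-TZVP on geometries from B3LYP-D3(BJ)/def2-SVP in the gas phase and every barrier as measured from the separated molecules. On those terms the calculation arrives at a barrier of 15.2 kcal/mol in electronic energy above the separated molecules at ωB97M-V/def2-TZVP//B3LYP-D3(BJ)/def2-SVP in the gas phase.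

What becomes of that figure when the structures stay as they are and the method for the energy is replaced?

One set of structures, the saddle point and the minima on both sides as optimised at B3LYP-D3(BJ)/def2-SVP, gives a barrier in electronic energy above the separated molecules in the gas phase of 7.6 kcal/mol at B3LYP-D3(BJ)/def2-SVP, 17.9 kcal/mol at B3LYP/6-31G(d), 14.1 kcal/mol at M06-2X/def2-TZVP, 13.7 kcal/mol at ωB97X-D/6-311+G(d,p) and 15.2 kcal/mol at ωB97M-V/def2-TZVP.

Each of these values can then be held against the level that produced the geometries, and the offset has to be asked for method by method. Beginning with one method, with B3LYP-D3(BJ)/def2-SVP as the reference, B3LYP/6-31G(d)//B3LYP-D3(BJ)/def2-SVP gives a barrier, counted from the separated molecules, that is 10.3 kcal/mol higher, in electronic energy in the gas phase. Turning to the next method, with B3LYP-D3(BJ)/def2-SVP as the reference, M06-2X/def2-TZVP//B3LYP-D3(BJ)/def2-SVP gives a barrier, counted from the separated molecules, that is 6.5 kcal/mol higher, in electronic energy in the gas phase. For the remaining method, with B3LYP-D3(BJ)/def2-SVP as the reference, ωB97X-D/6-311+G(d,p)//B3LYP-D3(BJ)/def2-SVP gives a barrier, counted from the separated molecules, that is 6.1 kcal/mol higher, in electronic energy in the gas phase.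

One question remains: what lies at the far end of the path, once the six-membered ring is closed?

The geometry's own level has a reaction energy that comes to -34.7 kcal/mol in electronic energy between the minima at the two ends of the path at B3LYP-D3(BJ)/def2-SVP in the gas phase.

The step shows a reaction energy that comes to -40.4 kcal/mol in electronic energy between the minima at the two ends of the path at ωB97M-V/def2-TZVP//B3LYP-D3(BJ)/def2-SVP in the gas phase.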